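`C[C:4](=[CH2:2])[C:3](c1ccccc1)=[N+:7]=[N-:1]`

Phenyl and diazo groups sit on C3 of `C[C:4](=[CH2:2])[C:3](c1ccccc1)=[N+:7]=[N-:1]`, and next to C3 stands C4, which bears a methyl group and a double bond to the methylene end C2. The reaction as drawn is `C[C:4](=[CH2:2])[C:3](c1ccccc1)=[N+:7]=[N-:1]>>C[C:4]1=[C:3](c2ccccc2)[N:7]=[N:1][CH2:2]1`. As drawn, from left to right, this step is a 1,5-electrocyclisation of a vinyldiazo compound to a 3H-pyrazole. The diazo group runs from C3 through N7 to the terminal nitrogen N1, with the formal positive charge on N7 and the formal negative charge on N1. The five atoms C2, C4, C3, N7 and N1 make up an open chain in the reactant, with C2 at one end and N1 at the other. Between these two ends, the new bond C2-N1 forms. C4-C3 rises to a double bond, and C2-C4 drops to a single bond. The carbon-nitrogen bond of the diazo group drops to a single bond as well. The product is a neutral molecule with a five-membered ring of three carbons and two nitrogens. In that ring, C2 is a methylene group bonded to N1, and N7 and N1 bear no formal charge. Measured from the reactant at its lowest located minimum, the two barriers share one level, B3LYP-D3(BJ)/def2-SVP in the gas phase, which also gave geometries and harmonic frequencies; in this class one molecule passes through the saddle point. At absolute zero the vibrations still hold energy, the zero-point energy; its change up to the saddle point corrects the electronic barrier. A correction of -0.9 kcal/mol leads from this step's barrier of 23.9 kcal/mol in electronic energy to 23.0 kcal/mol with zero-point energy. Four in five of 74 counted steps of the class show a correction from -1.2 kcal/mol to -0.8 kcal/mol, median -1.0 kcal/mol; this step's correction lies inside that range. A margin of 0.2 kcal/mol around the electronic barrier less 1.0 kcal/mol took in at least four in five of these steps: keep it for a further step. Here: 23.9 kcal/mol less 1.0 kcal/mol leaves 22.9 kcal/mol, against 23.0 kcal/mol computed: 0.1 kcal/mol apart, inside the margin.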